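A: In `CC[C:8]1=[CH:7][S:1][C:4](C)(C)[CH:9]=[CH:3]1` the ring holds six atoms: S1, C7, C8, C3, C9 and C4. C4 carries two methyl groups and C8 carries the ethyl group. The partner `CC(C)O[C:8]1=[CH:7][S:1][C:4](C)(C)[CH:9]=[CH:3]1` has an isopropoxy group on C8, joined through its oxygen, and everything else is alike.

B: Which bond goes?

A: S1-C4 breaks. The ethyl member opens to `CC/[C:8]([CH:7]=[S:1])=[CH:3]/[CH:9]=[C:4](C)C` and the isopropoxy member to `C[C:4](C)=[CH:9]/[CH:3]=[C:8](\[CH:7]=[S:1])OC(C)C`. S1-C7 rises to a double bond, giving a thiocarbonyl, while C8-C7 and C3-C9 drop to single bonds and C8-C3 and C9-C4 rise to double bonds.

B: The group stands on neither end of the breaking bond, then?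

A: Right. C8 is bonded to C7, and C7 to S1. The group sits next to the carbon that ends up doubly bonded to sulfur.

B: What would one expect from that?

A: The forecaster reasoned that ethyl would leave the electronics at C8 essentially unchanged. The forecaster argued that the isopropoxy group would push electron density through C8-C7 toward C7 and the sulfur. It reasoned that this density would work against the polarization of the stretching bond. The forecaster concluded that the group should stabilize the reactant more than the transition state. The forecaster expected the ethyl member to show the lower barrier. The forecaster judged that the effect would be relayed through one double bond, and it guessed a figure for the gap. The setting, unless another is named: electronic energy, ωB97M-V/def2-TZVP//B3LYP-D3(BJ)/def2-SVP, the gas phase, with a barrier measured from the reactant at its lowest located minimum. The blind forecast that the ethyl member would have the lower barrier holds: the barrier in electronic energy above the reactant at its lowest located minimum at ωB97M-V/def2-TZVP//B3LYP-D3(BJ)/def2-SVP in the gas phase for the isopropoxy member, 34.0 kcal/mol, is higher than that for the ethyl member, 32.9 kcal/mol. On the size of the gap, the blind forecast of 2.0 kcal/mol for the gap by which the ethyl member would lie below the other, both barriers taken in electronic energy above the reactant at its lowest located minimum at ωB97M-V/def2-TZVP//B3LYP-D3(BJ)/def2-SVP in the gas phase, came out 0.9 kcal/mol too large, which counts as a hit.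

B: Put plainly, from one member to the other?

A: The barrier in electronic energy above the reactant at its lowest located minimum at ωB97M-V/def2-TZVP//B3LYP-D3(BJ)/def2-SVP in the gas phase of the isopropoxy member lies 1.1 kcal/mol above that of the ethyl member.

B: Where does each step end?

A: The reaction energy in electronic energy between the reactant and the product, each at its lowest located minimum at ωB97M-V/def2-TZVP//B3LYP-D3(BJ)/def2-SVP in the gas phase for the ethyl member, 17.5 kcal/mol, is lower than that for the isopropoxy member, 20.7 kcal/mol.

B: And the level used for the geometries?

A: The barrier in electronic energy above the reactant at its lowest located minimum at B3LYP-D3(BJ)/def2-SVP in the gas phase for the ethyl member, 24.5 kcal/mol, and that for the isopropoxy member, 25.1 kcal/mol, are about the same.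

B: Now the transition states. Where do they stand on the path?

A: The bond orders are of Wiberg's kind, in the IAO basis, at B3LYP-D3(BJ)/def2-SVP. The transition state is late in both members.

B: Take the bond that breaks. How long is it there?

A: S1-C4 at the transition state of the ethyl member, 2.64 Å, is longer than that bond at the transition state of the isopropoxy member, 2.56 Å.

B: Does the S1-C4 distance at the transition state go along with the barrier in this pair?

A: In this pair the lower barrier in electronic energy above the reactant at its lowest located minimum at ωB97M-V/def2-TZVP//B3LYP-D3(BJ)/def2-SVP in the gas phase goes with the longer S1-C4 distance at the transition state.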